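`C[C:6]#[C:7]C.CC(C)(C)[S:4][OH:8]>>CC(C)(C)[S@:4](/[C:7](C)=[CH:6]/C)=[O:8]`

`C[C:6]#[C:7]C.Fc1c(F)c(F)c([S:4][OH:8])c(F)c1F>>C/[CH:6]=[C:7](\C)[S@:4](c1c(F)c(F)c(F)c(F)c1F)=[O:8]`

Taken from left to right as drawn, each of the two reactions is a syn addition of a sulfenic acid to an alkyne over five centres, giving the vinyl sulfoxide.

In both the tert-butyl member and the pentafluorophenyl member, the left-hand side holds the same alkyne: a chain of four carbons with the triple bond C6-C7 at its middle and a methyl group on each of C6 and C7. Beside it stands a sulfenic acid, in which S4 carries the oxygen O8 and O8 carries H8. The right-hand side of each reaction is a single molecule, a vinyl sulfoxide. Two bonds form: C6-H8 and C7-S4. One bond breaks: O8-H8. C6-C7, triple on the left-hand side, is a double bond on the right-hand side, where C6 bears the former H8 and C7 bears S4. The sulfur-oxygen bond, single on the left-hand side, is double on the right-hand side.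

The one group that is changed is the group on S4. In the tert-butyl member, S4 is bonded to the central carbon of a tert-butyl group, which carries three methyl groups. In the pentafluorophenyl member, S4 is bonded to one carbon of a ring of six carbons, and each of the other five ring carbons carries a fluorine. On either side of each reaction this group stands directly on S4, an atom whose bonds change. On the left-hand side its neighbour on S4 is O8; on the right-hand side its neighbours on S4 are O8 and C7.

Lower means more negative or less positive, and a lower member is named only where the two differ by more than 1.0 kcal/mol; reactants and products keep the structures optimised at B3LYP-D3(BJ)/def2-SVP, at whichever level their energy is computed; the reaction energies compared are electronic ones, for the gas phase; right-hand side less left-hand side, taken between the separate, relaxed molecules of the two sides: that is either member's reaction energy.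

The tert-butyl member's reaction energy at B3LYP/def2-SVP amounts to -13.8 kcal/mol, the pentafluorophenyl member's to -10.7 kcal/mol: the tert-butyl member is lower in reaction energy by 3.1 kcal/mol.

The reaction energies at B3LYP-D3(BJ)/def2-SVP are -23.1 kcal/mol (the tert-butyl member) and -19.3 kcal/mol (the pentafluorophenyl member), so that the tert-butyl member lies 3.8 kcal/mol lower.

The difference, the pentafluorophenyl member's reaction energy less the tert-butyl member's, is what a formal exchange would cost or give: the pentafluorophenyl member's reaction forwards together with the tert-butyl member's backwards.

The tert-butyl member's reaction energy shifts by -9.3 kcal/mol between B3LYP/def2-SVP and B3LYP-D3(BJ)/def2-SVP; the pentafluorophenyl member's shifts by -8.6 kcal/mol; the difference between the two changes by 0.7 kcal/mol, from +3.1 kcal/mol to +3.8 kcal/mol.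

From 200 reactions of this class 279 pairs were formed and counted: the median shift of a reaction energy is 6.6 kcal/mol in size, the median change of a difference 0.4 kcal/mol; eight in ten differences change by 0.9 kcal/mol or less; a lower member is named at B3LYP/def2-SVP in 184 pairs; at B3LYP-D3(BJ)/def2-SVP that member stays lower in 170, gives way in none, and the call is too close in 14; this pair was itself counted for the class.

For one more pair from the class, the difference at B3LYP/def2-SVP serves as the estimate at B3LYP-D3(BJ)/def2-SVP, to within 0.9 kcal/mol eight times out of ten; of the 184 ranked pairs the ranking survives in 170; single reaction energies are shifted at least twice as much, 6.6 kcal/mol against 0.4 kcal/mol in the median; what is measured is the change of level, not the error of either level.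

This pair's own difference changes by 0.7 kcal/mol between the two settings, within the rule's 0.9 kcal/mol; at B3LYP/def2-SVP as at B3LYP-D3(BJ)/def2-SVP, the lower reaction energy belongs to the tert-butyl member.

How often such an estimate holds was counted on some computed cases of the class; for further cases it may hold less often.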